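In the step `C[C:8](=O)[N:2](O)[C:5](=O)[OH:7]>>C[C:8](=O)[OH:7].O=[C:5]=[N:2]O` one bond has to be made, C8-O7, and two have to be broken, N2-C8 and C5-O7. By its class are meant the steps of two public data sets, computed anew, that share its pattern of bonds formed, broken and changed in order between the same elements.

What is the reactant? `C[C:8](=O)[N:2](O)[C:5](=O)[OH:7]` is a carbamic acid with a fully substituted nitrogen. N2 stands between two carbonyl carbons, C8 and C5, and bears a hydroxyl group as its third substituent. C8 is the carbon of an acetyl group: it carries a methyl group and a doubly bonded oxygen. C5 is the carbon of the acid group: it carries a doubly bonded oxygen and the hydroxyl oxygen O7.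

Which atoms react? There are four, linked as a chain: O7 is bonded to C5, C5 to N2, and N2 to C8. The new bond joins the two ends of that chain. At the saddle point the reacting atoms form a ring of four atoms.

Does a hydrogen change its place? As drawn, none does. O7 bears its hydrogen on both sides of the reaction, and the hydroxyl group on N2 stays where it is. The methyl group and the doubly bonded oxygen on C8 also stay, as does the doubly bonded oxygen on C5.

What comes out? One molecule gives two. With the new bond to O7, C8 now bears a hydroxyl group, and this fragment is acetic acid, `CC(=O)O`. N2-C5 rises to a double bond. The second product is an isocyanate with a hydroxyl group on its nitrogen, `O=C=NO`.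

Geometries from B3LYP-D3(BJ)/def2-SVP; on them electronic energies in the gas phase, barriers from the minimum at the reactant end of the path. At M06-2X/def2-TZVP this step's barrier is 64.2 kcal/mol, at ωB97M-V/def2-TZVP 61.6 kcal/mol: a move by -2.6 kcal/mol. Its class, 143 steps computed alike, has a median of -3.2 kcal/mol for that change, with eight of ten from -3.8 kcal/mol to -2.0 kcal/mol: this step lies inside that span. Add the class's median to a barrier at M06-2X/def2-TZVP: in eight of ten or more of these steps the sum lay within 1.2 kcal/mol of the barrier at ωB97M-V/def2-TZVP; on a next step of the class allow for as much. For this step the sum is 61.0 kcal/mol and the barrier at ωB97M-V/def2-TZVP 61.6 kcal/mol: 0.6 kcal/mol apart, within the allowance; with nothing added the two barriers lie 2.6 kcal/mol apart; this step is one of the 143 steps counted.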